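Six atoms make up the ring in which the bonds change, and the drawn reaction names them: `Cl/[CH:8]=[CH:9]/[CH:1]=[CH2:3].C[C:2](C)=[CH:5]C=O>>C[C:2]1(C)[C@@H:8](Cl)[CH:9]=[CH:1][CH2:3][C@@H:5]1C=O`. The step drawn here, read from left to right, is a Diels-Alder reaction. C3, C1, C9 and C8 belong to the chain that carries the chlorine, which sits on C8. C2 and C5 belong to the other molecule, where C2 carries two methyl groups and C5 the formyl group. What has to happen? C3-C5 forms and C8-C2 forms, closing a six-membered ring in the product. C1-C9 rises to a double bond, while C3-C1, C9-C8 and C5-C2 each drop to a single bond. The saddle point in question is exo, with the formyl group s-cis to the reacting C5-C2 double bond.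

Three things must be known before anyone quotes a barrier. How high is it? From which starting point is it counted? And what becomes of the figure when the level of theory or the surroundings change?

A number needs its terms fixed: what follows is electronic energy at ωB97M-V/def2-TZVP on geometries from B3LYP-D3(BJ)/def2-SVP in the gas phase, with each barrier counted from the separated molecules, wherever nothing else is named. The calculation gives a barrier of 21.5 kcal/mol in electronic energy above the separated molecules at ωB97M-V/def2-TZVP//B3LYP-D3(BJ)/def2-SVP in the gas phase.

Yet the separated molecules are one possible starting point. The two partners also meet in a complex, a minimum at the reactant end of the path. From that minimum the same saddle point carries a barrier of 24.2 kcal/mol in electronic energy above the complex of the two partners at ωB97M-V/def2-TZVP//B3LYP-D3(BJ)/def2-SVP in the gas phase. How far apart do the two zeros lie at the level of the geometries? Counted from the complex of the two partners the barrier in electronic energy at B3LYP-D3(BJ)/def2-SVP in the gas phase is 5.6 kcal/mol higher than counted from the separated molecules. Keep basis-set superposition in mind: with a double-zeta basis, partners that sit close use each other's basis functions, so the complex and the saddle point both come out a few kcal/mol too low relative to the separated molecules.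

The zero is now named. What does the method do to the figure, with the structures left untouched? With the saddle point and the minima on both sides kept as optimised at B3LYP-D3(BJ)/def2-SVP, the barrier in electronic energy above the separated molecules in the gas phase comes to 15.0 kcal/mol at B3LYP-D3(BJ)/def2-SVP, 15.6 kcal/mol at B3LYP-D3(BJ)/6-31G(d), 16.8 kcal/mol at PBE0-D3(BJ)/def2-TZVP, 23.8 kcal/mol at ωB97X-D/def2-TZVP and 21.5 kcal/mol at ωB97M-V/def2-TZVP.

How far does each level move the figure against the level of the geometries? To begin, in electronic energy in the gas phase, the change from B3LYP-D3(BJ)/def2-SVP to B3LYP-D3(BJ)/6-31G(d)//B3LYP-D3(BJ)/def2-SVP moves the barrier, counted from the separated molecules, by 0.6 kcal/mol: the two values count as about the same. Then, in electronic energy in the gas phase, the change from B3LYP-D3(BJ)/def2-SVP to PBE0-D3(BJ)/def2-TZVP//B3LYP-D3(BJ)/def2-SVP raises the barrier, counted from the separated molecules, by 1.8 kcal/mol. Lastly, in electronic energy in the gas phase, the change from B3LYP-D3(BJ)/def2-SVP to ωB97X-D/def2-TZVP//B3LYP-D3(BJ)/def2-SVP raises the barrier, counted from the separated molecules, by 8.8 kcal/mol.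

What of the surroundings? For the one continuum, the barrier, counted from the separated molecules, moves by 0.7 kcal/mol on the way from the gas phase into a conductor-like polarizable continuum model of toluene, at B3LYP-D3(BJ)/def2-SVP, in electronic energy: the two values count as about the same. For the other, the barrier, counted from the separated molecules, rises by 1.2 kcal/mol on the way from the gas phase into a conductor-like polarizable continuum model of acetonitrile, at B3LYP-D3(BJ)/def2-SVP, in electronic energy.

Where does the step lead? The path has a -32.9 kcal/mol reaction energy in electronic energy between the minima at the two ends of the path at B3LYP-D3(BJ)/def2-SVP in the gas phase. The step shows a -39.6 kcal/mol reaction energy in electronic energy between the minima at the two ends of the path at ωB97M-V/def2-TZVP//B3LYP-D3(BJ)/def2-SVP in the gas phase.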